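In `CC(=O)/[CH:4]=[CH:9]/[CH2:3][O:8][C:7](C)=[CH2:6]` an ether oxygen, O8, links two unsaturated fragments. On one side stands C7, which bears a methyl group and a double bond to the methylene end C6. On the other side the methylene carbon C3 is joined to C9, and C9 is doubly bonded to C4, which carries an acetyl group. In the product `CC(=O)[C@@H:4]([CH2:6][C:7](C)=[O:8])[CH:9]=[CH2:3]` C6-C4 forms and O8-C3 breaks. C7-O8 rises to a double bond and C3-C9 rises to a double bond, while C6-C7 drops to a single bond and C9-C4 drops to a single bond. The reacting atoms form a ring of six atoms at the transition state, a chair with the acetyl group s-cis.

The forecaster reasoned that the methyl group on C7 would make the new ketone bond stronger and the reaction energy more negative. It reasoned that the loss of conjugation between the acetyl group and the C9-C4 double bond would offset part of this. The forecaster thought that the acetyl group would make C4 a reluctant terminus for the new bond, and it expected the building of a tertiary centre to add to the climb. The barrier should therefore lie somewhat above that of an unsubstituted ether of this type.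

For the energies, what follows is electronic energy at ωB97M-V/def2-TZVP on geometries from B3LYP-D3(BJ)/def2-SVP in the gas phase wherever nothing else is named, with each barrier counted from the reactant at its lowest located minimum. The saddle point stands at a barrier of 33.2 kcal/mol in electronic energy above the reactant at its lowest located minimum at ωB97M-V/def2-TZVP//B3LYP-D3(BJ)/def2-SVP in the gas phase. The blind forecast of 28.0 kcal/mol for the barrier in electronic energy above the reactant at its lowest located minimum at ωB97M-V/def2-TZVP//B3LYP-D3(BJ)/def2-SVP in the gas phase lies 5.2 kcal/mol under the calculated value. Across the step the calculation finds a reaction energy in electronic energy between the separate, relaxed molecules of the two sides at ωB97M-V/def2-TZVP//B3LYP-D3(BJ)/def2-SVP in the gas phase that comes to -20.2 kcal/mol. Concerning this balance of the two sides, the blind forecast of -18.0 kcal/mol for the reaction energy in electronic energy between the separate, relaxed molecules of the two sides at ωB97M-V/def2-TZVP//B3LYP-D3(BJ)/def2-SVP in the gas phase lies 2.2 kcal/mol over the calculated value.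

The same saddle point can be quoted in other kinds of energy. With zero-point energy it becomes a barrier of 31.7 kcal/mol in electronic energy with zero-point energy above the reactant at its lowest located minimum at ωB97M-V/def2-TZVP//B3LYP-D3(BJ)/def2-SVP in the gas phase. The thermal terms lead to a barrier of 31.4 kcal/mol in enthalpy above the reactant at its lowest located minimum at ωB97M-V/def2-TZVP//B3LYP-D3(BJ)/def2-SVP in the gas phase. Including entropy yields a barrier of 32.7 kcal/mol in free energy (harmonic, 1 atm) above the reactant at its lowest located minimum at ωB97M-V/def2-TZVP//B3LYP-D3(BJ)/def2-SVP in the gas phase. In the treatment of low modes after Grimme, the entropy of each vibration is placed between that of a harmonic oscillator and that of a free rotor, closer to the rotor the softer the vibration, while zero-point energy and enthalpy stay harmonic. This treatment gives a barrier of 32.3 kcal/mol in free energy (low modes after Grimme, 1 atm) above the reactant at its lowest located minimum at ωB97M-V/def2-TZVP//B3LYP-D3(BJ)/def2-SVP in the gas phase. Changing the standard state leaves a barrier of 32.3 kcal/mol in free energy (low modes after Grimme, 1 M) above the reactant at its lowest located minimum at ωB97M-V/def2-TZVP//B3LYP-D3(BJ)/def2-SVP in the gas phase.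

The level of theory remains to be varied: with the saddle point and the minima on both sides kept as optimised at B3LYP-D3(BJ)/def2-SVP, the barrier in electronic energy above the reactant at its lowest located minimum in the gas phase comes to 27.2 kcal/mol at B3LYP-D3(BJ)/def2-SVP, 34.4 kcal/mol at M06-2X/def2-TZVP, 30.4 kcal/mol at PBE0-D3(BJ)/def2-SVP, 29.7 kcal/mol at PBE0-D3(BJ)/def2-TZVP and 33.2 kcal/mol at ωB97M-V/def2-TZVP. Against the level of the geometry, going from B3LYP-D3(BJ)/def2-SVP to M06-2X/def2-TZVP//B3LYP-D3(BJ)/def2-SVP, in electronic energy in the gas phase, raises the barrier, counted from the reactant at its lowest located minimum, by 7.1 kcal/mol. For the two other single-point levels, going from B3LYP-D3(BJ)/def2-SVP to PBE0-D3(BJ)/def2-SVP//B3LYP-D3(BJ)/def2-SVP, in electronic energy in the gas phase, raises the barrier, counted from the reactant at its lowest located minimum, by 3.1 kcal/mol, and going from B3LYP-D3(BJ)/def2-SVP to PBE0-D3(BJ)/def2-TZVP//B3LYP-D3(BJ)/def2-SVP, in electronic energy in the gas phase, raises the barrier, counted from the reactant at its lowest located minimum, by 2.4 kcal/mol.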